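Bonds to keep straight in `[H]/N=[C:9]([OH:2])/[CH:4]=[C:5](\C)O>>C[C:5](O)([OH:2])[CH:4]=[C:9]=N`: C5-O2 has to form and C9-O2 has to break. Note to self, read the drawing slowly. On the left, C9 carries the hydroxyl oxygen O2 and a double bond to nitrogen, and C5 carries a methyl group and its own hydroxyl group. On the right, O2 is bonded to C5, which now holds two hydroxyl groups beside the methyl group, and C9 has lost its oxygen. O2 travels between two carbons that are both bonded to C4, and it keeps its hydrogen on the way. Two more changes go with that: C5-C4 drops to a single bond and C9-C4 rises to a double bond. That leaves C9 with two double bonds, one to C4 and one to nitrogen. At the saddle point, the reacting atoms O2, C9, C4 and C5 form a ring of four atoms.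

Remember where the geometries come from: the saddle point and the minima on both sides were optimised at B3LYP-D3(BJ)/def2-SVP in the gas phase, and every other level here is a single point on those geometries. Open questions for these notes: how high is the barrier at that level, what do the other two levels give for this saddle point, and how far does each of them sit from the geometry's own number?

What follows is electronic energy at B3LYP-D3(BJ)/def2-SVP in the gas phase wherever nothing else is named, with each barrier counted from the minimum at the reactant end of the path. For the shift of O2 the calculation finds a barrier of 60.5 kcal/mol in electronic energy above the minimum at the reactant end of the path at B3LYP-D3(BJ)/def2-SVP in the gas phase. The first single point gives a barrier of 60.7 kcal/mol in electronic energy above the minimum at the reactant end of the path at B3LYP/def2-SVP//B3LYP-D3(BJ)/def2-SVP in the gas phase. The second single point comes to a barrier of 64.4 kcal/mol in electronic energy above the minimum at the reactant end of the path at M06-2X/def2-TZVP//B3LYP-D3(BJ)/def2-SVP in the gas phase.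

Now the two minima, level by level in that same sequence. The geometry's own level has a 15.4 kcal/mol reaction energy in electronic energy between the minima at the two ends of the path at B3LYP-D3(BJ)/def2-SVP in the gas phase. Next comes a 15.1 kcal/mol reaction energy in electronic energy between the minima at the two ends of the path at B3LYP/def2-SVP//B3LYP-D3(BJ)/def2-SVP in the gas phase. The remaining entry is a 12.0 kcal/mol reaction energy in electronic energy between the minima at the two ends of the path at M06-2X/def2-TZVP//B3LYP-D3(BJ)/def2-SVP in the gas phase.

Last, the barrier shifts against the geometry's own level, again in that sequence. For the first single point, going from B3LYP-D3(BJ)/def2-SVP to B3LYP/def2-SVP//B3LYP-D3(BJ)/def2-SVP, in electronic energy in the gas phase, moves the barrier, counted from the minimum at the reactant end of the path, by 0.2 kcal/mol, which counts as about the same. For the second single point, going from B3LYP-D3(BJ)/def2-SVP to M06-2X/def2-TZVP//B3LYP-D3(BJ)/def2-SVP, in electronic energy in the gas phase, raises the barrier, counted from the minimum at the reactant end of the path, by 3.9 kcal/mol.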